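The question is how far the barrier of the step `Br[c:3]1nc[cH:7][n:2][n:4]1.CCC(=O)C(C)(C)[C:8]#[CH:5]>>CCC(=O)C(C)(C)[c:8]1[cH:7]cn[c:3](Br)[cH:5]1.[N:2]#[N:4]` differs from one level of theory to another.

In `Br[c:3]1nc[cH:7][n:2][n:4]1`, a six-membered ring with three nitrogens, C3 carries the bromine and is bonded to N4 and to a second ring nitrogen. C7 carries a hydrogen and is bonded to N2, and N2 is bonded to N4. In `[CH:5]#[C:8]C(C)(C)C(=O)CC`, C5 is the terminal alkyne carbon and carries a hydrogen, and C8 carries a quaternary carbon with two methyl groups and a carbonyl group that bears an ethyl group. The new bonds are C3-C5 and C7-C8. C3-N4 and N2-C7 break, and the atoms N2 and N4 leave as dinitrogen. In `CCC(=O)C(C)(C)[c:8]1[cH:7]cn[c:3](Br)[cH:5]1`, C5 stands between C3 and C8, and C3 keeps the bromine and its ring nitrogen.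

The saddle point and the minima on both sides were optimised at B3LYP-D3(BJ)/def2-SVP, and every other level here is a single point on those structures.

The step drawn here, read from left to right, is a Diels-Alder reaction of a triazine or pyridazine with an alkyne in which dinitrogen leaves in the same kinetic step. From the saddle point the path followed at this level leads down to the aromatic ring and dinitrogen and passes the bicyclic adduct's geometry without stopping at a minimum.

How high is the barrier at each level, and what does each move away from the geometry's own level do to it? For what comes now, unless the sentence names something else, read every energy as electronic energy at B3LYP-D3(BJ)/def2-SVP in the gas phase and every barrier as measured from the separated molecules.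

Take the shifts one at a time, beginning with a change of basis set. In electronic energy in the gas phase, the change from B3LYP-D3(BJ)/def2-SVP to B3LYP-D3(BJ)/6-31G(d)//B3LYP-D3(BJ)/def2-SVP lowers the barrier, counted from the separated molecules, by 1.3 kcal/mol. Staying with that basis set, in electronic energy in the gas phase, the change from B3LYP-D3(BJ)/def2-SVP to M06-2X/6-31G(d)//B3LYP-D3(BJ)/def2-SVP moves the barrier, counted from the separated molecules, by 1.0 kcal/mol: the two values count as about the same. Back on the basis set of the geometry's own level, in electronic energy in the gas phase, the change from B3LYP-D3(BJ)/def2-SVP to PBE0-D3(BJ)/def2-SVP//B3LYP-D3(BJ)/def2-SVP lowers the barrier, counted from the separated molecules, by 3.1 kcal/mol. On that basis set again, in electronic energy in the gas phase, the change from B3LYP-D3(BJ)/def2-SVP to ωB97X-D/def2-SVP//B3LYP-D3(BJ)/def2-SVP raises the barrier, counted from the separated molecules, by 3.5 kcal/mol. The final single point has its own basis set: in electronic energy in the gas phase, the change from B3LYP-D3(BJ)/def2-SVP to ωB97X-D/def2-TZVP//B3LYP-D3(BJ)/def2-SVP raises the barrier, counted from the separated molecules, by 7.4 kcal/mol.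

Now the barriers themselves, in the same order of levels. Keeping the structures of the saddle point and of the minima on both sides as B3LYP-D3(BJ)/def2-SVP gave them, the barrier in electronic energy above the separated molecules in the gas phase is 17.3 kcal/mol at B3LYP-D3(BJ)/def2-SVP, 16.0 kcal/mol at B3LYP-D3(BJ)/6-31G(d), 18.3 kcal/mol at M06-2X/6-31G(d), 14.2 kcal/mol at PBE0-D3(BJ)/def2-SVP, 20.8 kcal/mol at ωB97X-D/def2-SVP and 24.7 kcal/mol at ωB97X-D/def2-TZVP.

What of the reaction energy at each level? The calculation assigns the step a reaction energy that comes to -102.4 kcal/mol between the separate, relaxed molecules of the two sides, in electronic energy at B3LYP-D3(BJ)/def2-SVP in the gas phase. The first two single points give a reaction energy that comes to -102.6 kcal/mol between the separate, relaxed molecules of the two sides, in electronic energy at B3LYP-D3(BJ)/6-31G(d)//B3LYP-D3(BJ)/def2-SVP in the gas phase and a reaction energy that comes to -104.3 kcal/mol between the separate, relaxed molecules of the two sides, in electronic energy at M06-2X/6-31G(d)//B3LYP-D3(BJ)/def2-SVP in the gas phase. The next two give a reaction energy that comes to -103.9 kcal/mol between the separate, relaxed molecules of the two sides, in electronic energy at PBE0-D3(BJ)/def2-SVP//B3LYP-D3(BJ)/def2-SVP in the gas phase and a reaction energy that comes to -104.8 kcal/mol between the separate, relaxed molecules of the two sides, in electronic energy at ωB97X-D/def2-SVP//B3LYP-D3(BJ)/def2-SVP in the gas phase. The final one gives a reaction energy that comes to -103.5 kcal/mol between the separate, relaxed molecules of the two sides, in electronic energy at ωB97X-D/def2-TZVP//B3LYP-D3(BJ)/def2-SVP in the gas phase.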